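`Br[c:3]1o[cH:6][cH:4][cH:8]1.C/[CH:9]=[CH:1]/C=O`

Six atoms carry the whole change in this step: C3, C8, C4 and C6 of the furan ring of `Br[c:3]1o[cH:6][cH:4][cH:8]1`, and C9 and C1 of the alkene in `C/[CH:9]=[CH:1]/C=O`. At the saddle point these reacting atoms form a ring of six. The bromine stands on C3, the methyl group on C9 and the aldehyde group on C1. Read from the drawn structures, C3-C9 forms and C6-C1 forms. C3-C8 drops to a single bond, and C4-C6 drops to a single bond. C8-C4 rises to a double bond, and C9-C1 drops to a single bond. The outcome is the oxygen-bridged bicycle `C[C@H:9]1[C@:3]2(Br)O[C@@H:6]([CH:4]=[CH:8]2)[C@@H:1]1C=O`, in which the ring oxygen still joins C3 and C6. The transition state located for this case is the exo one, with the enal s-cis.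

The saddle point and the minima on both sides of it were optimised at B3LYP-D3(BJ)/def2-SVP in the gas phase. The two further levels considered here are single points on those geometries. A statement of convention is needed at this stage: unless something else is named, an energy here is an electronic energy at B3LYP-D3(BJ)/def2-SVP in the gas phase, and a barrier is counted from the separated molecules.

What remains open is a matter of numbers. How does the barrier of this one step differ when the energy is taken at another level? Is the difference the same for both of the other levels?

The shifts are taken in turn, beginning with the level that keeps the name of the exchange-correlation part. For this saddle point, going from B3LYP-D3(BJ)/def2-SVP to B3LYP/6-31G(d)//B3LYP-D3(BJ)/def2-SVP, in electronic energy in the gas phase, raises the barrier, counted from the separated molecules, by 9.7 kcal/mol. For the remaining level, going from B3LYP-D3(BJ)/def2-SVP to M06-2X/6-31G(d)//B3LYP-D3(BJ)/def2-SVP, in electronic energy in the gas phase, moves the barrier, counted from the separated molecules, by 0.2 kcal/mol, which counts as about the same.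

These statements concern this step alone, and they rank none of the three levels. The barriers themselves come next, in the same order of levels. In the calculation, on the geometries optimised at B3LYP-D3(BJ)/def2-SVP, the saddle point's and those of the minima on both sides, the barrier in electronic energy above the separated molecules in the gas phase comes to 17.1 kcal/mol at B3LYP-D3(BJ)/def2-SVP, 26.9 kcal/mol at B3LYP/6-31G(d) and 17.4 kcal/mol at M06-2X/6-31G(d).

The reaction energy is a separate quantity and is treated apart. The geometry's own level yields a reaction energy in electronic energy between the separate, relaxed molecules of the two sides at B3LYP-D3(BJ)/def2-SVP in the gas phase that comes to -8.6 kcal/mol. The first single point returns a reaction energy in electronic energy between the separate, relaxed molecules of the two sides at B3LYP/6-31G(d)//B3LYP-D3(BJ)/def2-SVP in the gas phase that comes to -1.0 kcal/mol. The other single point has a reaction energy in electronic energy between the separate, relaxed molecules of the two sides at M06-2X/6-31G(d)//B3LYP-D3(BJ)/def2-SVP in the gas phase that comes to -15.6 kcal/mol.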